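What does the step `C[BH-:8](C)[N+:1](C)=[CH2:6]>>C[B:8](C)[N:1](C)[CH3:6]` look like at its transition state, how high is its barrier, and where does it end?

On the left, B8 carries two methyl groups, H8 and a formal negative charge, and it is bonded to N1. N1 carries a methyl group and a formal positive charge, and it is double-bonded to the methylene carbon C6. On the right, B8 has three bonds, to its two methyl groups and to N1, and N1 carries two methyl groups, one of which is C6 with the former H8 on it. The formal charges are gone. H8 moves from B8 to C6, so H8-C6 forms, B8-H8 breaks and C6-N1 drops to a single bond.

The step drawn here, read from left to right, is a hydride shift from boron to carbon in the Lewis adduct of a borane and an imine. The step starts from the Lewis adduct of the borane and the imine, and the B-N bond stays; this calculation treats that adduct alone, in the gas phase. Charges are IAO charges and bond orders are Wiberg bond orders in the IAO basis, at B3LYP-D3(BJ)/def2-SVP.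

From the drawn structures one would expect H8 to be strongly hydridic and C6 to be strongly electrophilic. The forecaster reasoned that the short route across N1 would keep the shift away from a straight line. It expected that bent route to add to the barrier, but it expected the reactive pair to keep that cost small. The forecaster judged the barrier from these two opposing effects. The forecaster pictured B8-H8 as stretched by a moderate amount at the transition state. It pictured H8-C6 as still long. The forecaster reasoned that a boron-hydrogen bond would lose bond order with stretching more quickly than a carbon-hydrogen bond would gain it at long range. It concluded that B8-H8 would be further along than H8-C6.

Now the saddle point itself. The optimised structure has 1.92 Å for H8-C6 and 1.27 Å for B8-H8 at the transition state. For comparison, the ends of the path have B8-H8 measuring 1.23 Å at the reactant end of the path and H8-C6 measuring 1.11 Å at the product end of the path. The blind forecast of 1.42 Å for H8-C6 at the transition state was 0.50 Å too short. On the boron side, the forecast of 1.38 Å for B8-H8 was 0.11 Å too long.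

How far has each bond come? The calculation finds an H8-C6 bond order of 0.11 and a B8-H8 bond order of 0.76. H8-C6 has made 11% of its change in bond order, and B8-H8 has made 19% of its change in bond order. The blind forecast that B8-H8 would be further along than H8-C6 at the transition state has the numbers leaning in its favour: they put B8-H8 ahead, though not by enough on every measure for a firm call. Around N1, the same structure has a C6-N1 bond order of 1.54 at the transition state and a B8-N1 bond order of 0.56. The two forming and breaking bonds have made 15% of their change in bond order on average. This is an early transition state, and the path runs in one stage.

With the geometry settled, the energy comes next. Unless something else is named, an energy here is a free energy (low modes after Grimme, 1 atm) at ωB97M-V/def2-TZVP on geometries from B3LYP-D3(BJ)/def2-SVP in the gas phase, and a barrier is counted from the reactant at its lowest located minimum. How high is the saddle point above the reactant? Keeping the structures of the saddle point and of the minima on both sides as B3LYP-D3(BJ)/def2-SVP gave them, the barrier in free energy (low modes after Grimme, 1 atm) above the reactant at its lowest located minimum in the gas phase is 27.3 kcal/mol at B3LYP-D3(BJ)/def2-SVP, 27.3 kcal/mol at B3LYP/6-31G(d), 27.1 kcal/mol at M06-2X/def2-TZVP, 26.9 kcal/mol at ωB97X-D/def2-TZVP and 26.4 kcal/mol at ωB97M-V/def2-TZVP. The blind forecast of 14.0 kcal/mol for the barrier in free energy (low modes after Grimme, 1 atm) above the reactant at its lowest located minimum at ωB97M-V/def2-TZVP//B3LYP-D3(BJ)/def2-SVP in the gas phase was 12.4 kcal/mol too low.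

What of the surrounding medium? Going from the gas phase to the SMD (solvation model based on density) continuum model of acetonitrile at B3LYP-D3(BJ)/def2-SVP, in electronic energy, raises the barrier, counted from the reactant at its lowest located minimum, by 3.3 kcal/mol. Likewise, going from the gas phase to the SMD (solvation model based on density) continuum model of toluene at B3LYP-D3(BJ)/def2-SVP, in electronic energy, raises the barrier, counted from the reactant at its lowest located minimum, by 1.7 kcal/mol.

And where does the step end? It closes at `CB(C)N(C)C`, with a reaction energy in free energy (low modes after Grimme, 1 atm) between the separate, relaxed molecules of the two sides at ωB97M-V/def2-TZVP//B3LYP-D3(BJ)/def2-SVP in the gas phase that comes to -34.2 kcal/mol.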